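`Cl[C:1]#[N+:4][N-:3]c1ccccc1.N#CC[CH:6]=[CH2:7]`

The ring of atoms in which the bonds change has five members, C1, N4, N3, C6 and C7, and on the reactant side it lies open, spread over two separate molecules: `Cl[C:1]#[N+:4][N-:3]c1ccccc1.N#CC[CH:6]=[CH2:7]>>N#CC[C@H:6]1[N:3](c2ccccc2)[N:4]=[C:1](Cl)[CH2:7]1`. As drawn, from left to right, this step is a 1,3-dipolar cycloaddition of a nitrile imine to an alkene.

The nitrile imine `Cl[C:1]#[N+:4][N-:3]c1ccccc1` is drawn as a chain of three atoms, C1, N4 and N3, with a triple bond C1-N4, a positive formal charge on N4 and a negative formal charge on N3. C1 carries a chlorine atom, and N3 carries a phenyl ring. The alkene `[CH2:7]=[CH:6]CC#N` has its double bond between C6 and C7. C7 is a bare methylene end, and C6 carries one hydrogen and a cyanomethyl group, that is, a methylene holding the cyano group.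

The product `N#CC[C@@H:6]1[CH2:7][C:1](Cl)=[N:4][N:3]1c1ccccc1` is a single molecule, and its five-membered ring holds the two nitrogens side by side. Every atom of both starting molecules is present in it, and nothing is given off. Two new bonds stand on this side. C1-C7 joins the chlorine-bearing carbon to the methylene end of the alkene, and N3-C6 joins the phenyl-bearing nitrogen to the carbon with the cyanomethyl group. C7-C6 drops to a single bond. C1-N4, a triple bond on the left, is drawn as a double bond in the ring, and the drawing of the product has no formal charges on N3 or N4. C6 is a stereocentre in the product, drawn with one definite configuration.

Throughout this class two molecules become one; the two reaction energies told here are taken between the separate, relaxed molecules of the two sides, as the product side's energy less the reactant side's; energies, geometries and harmonic frequencies alike come from B3LYP-D3(BJ)/def2-SVP, gas phase; free energies are for ideal gases at 298.15 K, each species at 1 atm. In electronic energy the reaction energy is -71.9 kcal/mol, in free energy -53.2 kcal/mol: this step's correction comes to +18.7 kcal/mol. By itself the entropy term is +15.0 kcal/mol: of two molecules' translation and rotation only one molecule's is left in the product; the remaining +3.7 kcal/mol of the correction comes from zero-point energy and thermal enthalpy. Class aside, over 22,021 computed steps in which two molecules become one, none larger than 28 non-hydrogen atoms, +18.1 kcal/mol is the median correction, and from +16.1 kcal/mol to +19.7 kcal/mol lie four in five; so a step of no known class is estimated by its electronic reaction energy plus 18.1 kcal/mol, with 2.0 kcal/mol as the margin. That margin comes from the classes counted, most of them cycloadditions, and does not hold for every class: many steps that join two molecules add only about 15 kcal/mol. In this one class 324 steps are counted: median correction +19.0 kcal/mol, four fifths of them between +18.1 kcal/mol and +20.4 kcal/mol; the step told here stands inside that range. For a further step of the class: add 19.0 kcal/mol to its electronic reaction energy to obtain the one in free energy; margin 1.4 kcal/mol (how far that range reaches from its median); the margins told here describe the correction's spread, not the reaction energy's accuracy. For this step the coarser estimate is -53.8 kcal/mol, the computed value -53.2 kcal/mol: 0.6 kcal/mol away, inside the coarser rule's margin of 2.0 kcal/mol. The class's rule yields -71.9 kcal/mol plus 19.0 kcal/mol, that is -52.9 kcal/mol, and leaves 0.3 kcal/mol to the computed -53.2 kcal/mol: inside the class's margin of 1.4 kcal/mol; of the two the class's rule lands nearer.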